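What sits on the atoms that react? In `N#C[C:7]1=[CH:9][CH2:1][S:5](=O)(=O)[CH2:8][CH:4]=[CH:3]1>>N#C/[C:7]([CH:9]=[CH2:1])=[CH:3]/[CH:4]=[CH2:8].O=[S:5]=O`, sulfur S5 carries two oxygens and has the methylene carbons C1 and C8 as its ring neighbours. C1 is bonded to the alkene carbon C9, and C8 to the alkene carbon C4. The cyano group stands on C7, which is bonded to C9.

As drawn, from left to right, this step is a cheletropic loss of sulfur dioxide from a 2,7-dihydrothiepine 1,1-dioxide to a hexa-1,3,5-triene whose middle double bond is cis along the chain.

What are the molecules? The reactant is a ring of seven atoms, running S5, C1, C9, C7, C3, C4, C8 and back to S5. Its two carbon-carbon double bonds are C9-C7 and C3-C4, and the single bond C7-C3 links them. The products are an open chain of six carbons from C1 to C8, and sulfur dioxide, which holds S5 and its two oxygens.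

Which bonds change? Two bonds break, C1-S5 and C8-S5. C1-C9, C7-C3 and C4-C8 each rise to a double bond. C9-C7 and C3-C4 each drop to a single bond. In the triene, C1 and C8 are the methylene ends of the chain.

No structure was relaxed in a solvent model: each such model acts on the gas-phase geometries as they are; as its zero a barrier has the reactant at its lowest located minimum; the level is B3LYP-D3(BJ)/def2-SVP throughout, and the kind of energy is electronic. This step's barrier is 20.1 kcal/mol in the gas phase and 21.0 kcal/mol in a conductor-like polarizable continuum model of toluene, a shift of +0.9 kcal/mol with the change of medium. Across the 137 steps counted in this class, eight of ten shifts lie from +0.1 kcal/mol to +0.8 kcal/mol, around a median of +0.6 kcal/mol; this step belongs to those counted and lies above that span. If a further step of this class is in question, the barrier in the conductor-like model of toluene is estimated as the one in the gas phase plus 0.6 kcal/mol, the margin being 0.5 kcal/mol (so far does the span reach from its median); the margin speaks of the shift alone and leaves open whether the continuum model is right; at 0.5 kcal/mol the margin is over half of the median's 0.6 kcal/mol: the rule says which way the barrier shifts rather than how far. Taking this step as the case, 20.1 kcal/mol plus 0.6 kcal/mol is 20.7 kcal/mol; the barrier computed in the conductor-like model of toluene is 21.0 kcal/mol, and that leaves 0.3 kcal/mol, inside the margin; with nothing added the gap would be 0.9 kcal/mol; the margin goes by the span's longer side, so a step past the end that lies nearer the median may still be inside it. B3LYP-D3(BJ)/def2-SVP puts this step's gas-phase barrier too low: on the same geometries ωB97M-V/def2-TZVP gives 36.9 kcal/mol.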